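`C[C@H:2]1[CH:8]=[C:9](C2CC2)[CH2:5][N:7]=[N:4]1`

C2-N4 and C5-N7 are the two bonds that have to break in `C[C@H:2]1[CH:8]=[C:9](C2CC2)[CH2:5][N:7]=[N:4]1>>C/[CH:2]=[CH:8]/[C:9](C1CC1)=[CH2:5].[N:7]#[N:4]`. As drawn, from left to right, this step is a retro-Diels-Alder loss of dinitrogen from a 3,6-dihydropyridazine to a diene.

What stands on the left? One molecule, with a six-membered ring that holds two nitrogen atoms side by side. N4 is bonded to C2 and N7 to C5. The ring's two double bonds are N7-N4 and C8-C9.

What stands on the right? Two molecules. One is dinitrogen, made of N7 and N4 alone. The other is an open-chain diene whose four-carbon backbone runs C2, C8, C9, C5, in that order.

Which bonds are new? No pair of atoms unbonded on the left is bonded on the right. The changes lie in bonds already present. C2-C8 rises to a double bond. C9-C5 rises to a double bond. C8-C9 drops to a single bond. N7-N4 is a triple bond on the right. With the two carbon-nitrogen links gone, the ring is open and neither nitrogen atom has a bond to carbon.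

What sits at the reacting atoms? C2 carries a methyl group and is drawn as a stereocentre. On the right that stereocentre is gone, and the methyl group and C9 are drawn trans across C2-C8. C5 is a methylene group on the left and the methylene end of the diene on the right. C9 carries the cyclopropyl group.

Each reaction energy is the difference between the separate, relaxed molecules of the two sides: what the product side has, less what the reactant side has; in this class one molecule becomes two; everything here is at B3LYP-D3(BJ)/def2-SVP in the gas phase, the geometries and harmonic frequencies too. This step has an electronic reaction energy of -30.9 kcal/mol; with zero-point energy it stands at -35.0 kcal/mol: a correction of -4.1 kcal/mol. Every vibration keeps some energy even at absolute zero, its zero-point energy; one molecule ends as two, so some vibrations have turned into free motion, and the product side holds less zero-point energy. Over 8,144 computed steps of every class in which one molecule becomes two (up to 24 non-hydrogen atoms), the corrections have their median at -3.8 kcal/mol; -5.0 kcal/mol to -2.4 kcal/mol holds four in five; for a step whose class is not counted, that gives: electronic reaction energy less 3.8 kcal/mol, margin 1.4 kcal/mol. Among 345 counted steps of this class the median correction is -4.0 kcal/mol; -4.3 kcal/mol to -3.7 kcal/mol holds four in five; this step's own correction lies inside that range. To estimate the reaction energy with zero-point energy of a further step of this class, take 4.0 kcal/mol off its electronic reaction energy and allow 0.3 kcal/mol, that range's farthest reach from its median; the margins told here describe the correction's spread, not the reaction energy's accuracy. The coarser rule, worked on this step, gives -34.7 kcal/mol where the calculation has -35.0 kcal/mol: 0.3 kcal/mol apart, inside the coarser rule's margin of 1.4 kcal/mol. By the class's rule the estimate is -30.9 kcal/mol less 4.0 kcal/mol, or -34.9 kcal/mol: a gap of 0.1 kcal/mol to the computed -35.0 kcal/mol, inside that rule's margin of 0.3 kcal/mol; of the two the class's rule lands nearer.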